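Which bonds does the step `COc1ccc([C:1]#[N+:2][CH2-:9])cc1.C[C:8]#[CH:6]>>COc1ccc([C:1]2=[N:2][CH2:9][C:8](C)=[CH:6]2)cc1` make and break, and what stands at its reacting atoms?

The step drawn here, read from left to right, is a 1,3-dipolar cycloaddition of a nitrile ylide to an alkyne.

Two bonds have to be made, C1-C6 and C9-C8, and no pair of bonded atoms is parted. The left side holds two molecules. The ylide `COc1ccc([C:1]#[N+:2][CH2-:9])cc1` is a chain of three atoms: C1 is joined by a triple bond to N2, which bears the formal positive charge, and N2 is joined to C9, a methylene end that bears the formal negative charge. C1 also carries a phenyl ring with a methoxy group para to it. The alkyne `C[C:8]#[CH:6]` is propyne: C8 carries a methyl group, C6 carries one hydrogen, and C6-C8 is the triple bond. The right side is one uncharged molecule, `COc1ccc([C:1]2=[N:2][CH2:9][C:8](C)=[CH:6]2)cc1`, with a five-membered ring of C1, N2, C9, C8 and C6. The new bond C1-C6 joins the carbon bearing the phenyl ring to the carbon bearing the hydrogen. The new bond C9-C8 joins the methylene carbon to the carbon bearing the methyl group. In this ring C6-C8 is a double bond, and the carbon-nitrogen bond at C1 is drawn double as well.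

Each reaction energy is taken between the separate, relaxed molecules of the two sides; the geometries come from B3LYP-D3(BJ)/def2-SVP and stay the same at both levels; electronic energies in the gas phase are used throughout. For this step the calculation gives a reaction energy of -91.8 kcal/mol at B3LYP-D3(BJ)/def2-SVP and of -86.3 kcal/mol at B3LYP-D3(BJ)/def2-TZVP; the shift is +5.5 kcal/mol. For this class (296 counted steps), the median shift is +5.6 kcal/mol and eight of ten fall between +5.1 kcal/mol and +6.4 kcal/mol; among those counted, this step lies inside that span. For a further step of this class, the class's rule gives its reaction energy at B3LYP-D3(BJ)/def2-TZVP as the one at B3LYP-D3(BJ)/def2-SVP plus 5.6 kcal/mol, with a margin of 0.8 kcal/mol (how far the span above reaches from its median); it is the shift's spread that the margin measures: how near either level comes to the true value is another matter. This step by the rule: -91.8 kcal/mol plus 5.6 kcal/mol comes to -86.2 kcal/mol, where B3LYP-D3(BJ)/def2-TZVP gives -86.3 kcal/mol, a gap of 0.1 kcal/mol, inside the margin. With the geometries unchanged, a better level, ωB97M-V/def2-TZVP, gives this step a reaction energy of -94.9 kcal/mol.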